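Of the bonds that change in this step, which has come furthest at the transition state?

The step as drawn is `C1CO[B:2]([CH2:3][C:4]#[CH:1])O1.c1coc(C[CH:5]=[O:9])c1>>c1coc(C[C@@H:5]([CH:1]=[C:4]=[CH2:3])[O:9][B:2]2OCCO2)c1`.

The step drawn here, read from left to right, is a propargylboration of an aldehyde, in which the far end of the triple bond takes the carbonyl carbon over a ring of six.

Partner A is `[CH:1]#[C:4][CH2:3][B:2]1OCCO1`, which bears C1, B2, C3 and C4, and partner B is `[O:9]=[CH:5]Cc1ccco1`, which bears C5 and O9.

Which atoms take part? Partner A carries a five-membered ring of two oxygens, two carbons and a boron. B2 bears the two ring oxygens and the methylene carbon C3. C3 is joined to C4, and C4 is joined by a triple bond to the terminal carbon C1. In partner B, C5 is the aldehyde carbon, double-bonded to O9, and a methylene group links it to a furan ring.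

Which bonds must change? Two bonds form, C1-C5 and B2-O9, and one breaks, C3-B2. Along the carbon chain, C1-C4 drops to a double bond and C4-C3 rises to a double bond. O9-C5 drops to a single bond.

What does the saddle point look like? The reacting atoms form a ring there, and the optimised structure has 2.24 Å for C1-C5 and 1.54 Å for B2-O9 and 1.74 Å for C3-B2 at the transition state. For the breaking bond, the starting point is C3-B2 measuring 1.58 Å at the reactant end of the path. The two new bonds reach C1-C5 measuring 1.52 Å at the product end of the path and B2-O9 measuring 1.35 Å.

How far has each bond come? By bond order is meant the Wiberg bond order in the IAO basis, by charge the IAO charge, at B3LYP-D3(BJ)/def2-SVP. For the bond to oxygen, B2-O9 stands at 62% of its change in bond order at the transition state. On the carbon side, C1-C5 stands at 28% of its change in bond order, and C3-B2 stands at 28% of its change in bond order. In the calculation, at the transition state, B2-O9 is further along than C1-C5, and at the transition state, B2-O9 is further along than C3-B2.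

Where on the path does this point lie? Here the three forming and breaking bonds have made 39% of their change in bond order on average at the transition state, and the transition state is early.

Which partner gives electrons? In the computed structure, partner B has given up 0.14 e of charge at the transition state, and partner A has taken up 0.14 e of charge at the transition state.

Now the energies. Energies are given in free energy (harmonic, 1 atm) at ωB97M-V/def2-TZVP//B3LYP-D3(BJ)/def2-SVP in the gas phase and a barrier is counted from the complex of the two partners, unless something else is named. What does it cost to bend each partner into shape? According to the calculation, the electronic distortion energy of partner B at B3LYP-D3(BJ)/def2-SVP in the gas phase, 10.9 kcal/mol, is smaller than that of partner A, 39.5 kcal/mol. Against that stands an electronic interaction energy of -49.8 kcal/mol between the two distorted partners at the transition state at B3LYP-D3(BJ)/def2-SVP in the gas phase.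

How high is the barrier? The calculation gives a barrier of 19.1 kcal/mol at ωB97M-V/def2-TZVP//B3LYP-D3(BJ)/def2-SVP in the gas phase, in free energy (harmonic, 1 atm), above the complex of the two partners.

Where does the step end? The path closes with a reaction energy of -29.1 kcal/mol at ωB97M-V/def2-TZVP//B3LYP-D3(BJ)/def2-SVP in the gas phase, in free energy (harmonic, 1 atm), between the minima at the two ends of the path.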